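A forecaster working blind had the structures and the bonds that change in front of it. It could see no energy, no length, no charge and no bond order from any calculation. The step is drawn as `CS(=O)(=O)[C:3]([CH:5]=[CH2:8])=[CH2:7].COC(=O)OC[CH:2]=[O:9]>>COC(=O)OC[C@H:2]1[CH2:7][C:3](S(C)(=O)=O)=[CH:5][CH2:8][O:9]1`. As drawn, from left to right, this step is a hetero-Diels-Alder reaction of a diene with a heterodienophile. Partner A is `[CH2:8]=[CH:5][C:3](=[CH2:7])S(C)(=O)=O`, which bears C3, C5, C7 and C8, and partner B is `COC(=O)OC[CH:2]=[O:9]`, which bears C2 and O9.

In partner A, C3 carries the methylsulfonyl group. C3 is double-bonded to C7 and single-bonded to C5, and C5 is double-bonded to C8. In partner B, C2 and O9 make up the aldehyde group, and C2 is also joined to a methylene group that leads to the carbonate group. Two bonds form, C7-C2 and C8-O9, and they close a six-membered ring of O9, C2, C7, C3, C5 and C8. In the same step C3-C5 rises to a double bond. C7-C3 drops to a single bond, C5-C8 drops to a single bond and C2-O9 drops to a single bond. The sulfonyl group stays on C3, now on the ring.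

The forecaster reasoned that the sulfonyl group would make C7 the most electron-deficient position of the diene. It reasoned that C2 would be electrophilic as well, and that O9 would be a nucleophilic end meeting an ordinary vinyl carbon at C8. The forecaster concluded that neither pairing would be strongly polarity matched. The forecaster reasoned that the lack of a Lewis acid on the carbonyl would push the barrier up, and that the free-energy penalty for uniting two molecules would add to the electronic cost. The forecaster assumed that bonds from a carbonyl oxygen to carbon would form late, and that lone-pair repulsion with the diene would resist early approach. It expected the carbon-carbon bond to be somewhat more advanced than the carbon-oxygen bond, and it expected both to be long at the saddle point. The poor polarity match should also argue against a lopsided transition state. The forecaster pictured a saddle point near the middle of the path.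

Now the calculation. The path runs in one stage. For the energies, unless something else is named, barriers are counted from the separated molecules and given in free energy (low modes after Grimme, 1 M), in the gas phase, at ωB97M-V/def2-TZVP//B3LYP-D3(BJ)/def2-SVP. This step's numbers are for its exo transition state, which lies above the endo one. Between the two ends of the step, the calculation gives a reaction energy of -14.7 kcal/mol at ωB97M-V/def2-TZVP//B3LYP-D3(BJ)/def2-SVP in the gas phase, in free energy (low modes after Grimme, 1 M), between the separate, relaxed molecules of the two sides. The saddle point comes next. On the cost side, the electronic distortion energy of partner B at B3LYP-D3(BJ)/def2-SVP in the gas phase, 16.9 kcal/mol, is smaller than that of partner A, 26.0 kcal/mol. Against these stands an electronic interaction energy of -26.9 kcal/mol between the two distorted partners at the transition state at B3LYP-D3(BJ)/def2-SVP in the gas phase.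

The frontier orbitals belong to the same question. Partner A has the HOMO of partner A at -7.4 eV at B3LYP-D3(BJ)/def2-SVP and the LUMO of partner A at -1.8 eV at B3LYP-D3(BJ)/def2-SVP. Partner B has the HOMO of partner B at -7.3 eV at B3LYP-D3(BJ)/def2-SVP and the LUMO of partner B at -1.0 eV at B3LYP-D3(BJ)/def2-SVP. The gap from the HOMO of partner A to the LUMO of partner B at B3LYP-D3(BJ)/def2-SVP, 6.3 eV, is larger than the gap from the HOMO of partner B to the LUMO of partner A at B3LYP-D3(BJ)/def2-SVP, 5.5 eV.

The first energy of the climb to look at is a barrier of 15.9 kcal/mol at B3LYP-D3(BJ)/def2-SVP in the gas phase, in electronic energy, above the separated molecules. The calculation arrives at a barrier of 39.9 kcal/mol at ωB97M-V/def2-TZVP//B3LYP-D3(BJ)/def2-SVP in the gas phase, in free energy (low modes after Grimme, 1 M), above the separated molecules. The blind forecast of 33.0 kcal/mol for the barrier in free energy (low modes after Grimme, 1 M) above the separated molecules at ωB97M-V/def2-TZVP//B3LYP-D3(BJ)/def2-SVP in the gas phase turned out 6.9 kcal/mol too low.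

The electrons are the next matter, and charges are IAO charges and bond orders are Wiberg bond orders in the IAO basis, at B3LYP-D3(BJ)/def2-SVP. Partner A has given up 0.15 e of charge at the transition state, and partner B has taken up 0.15 e of charge at the transition state. At one end of partner A, the path starts with C7 with a charge of -0.26 e at the reactant end of the path and reaches C7 with a charge of -0.30 e at the transition state. At the other end, it starts with C8 with a charge of -0.26 e at the reactant end of the path and reaches C8 with a charge of -0.12 e at the transition state. In the aldehyde group of partner B, the path starts with C2 with a charge of 0.26 e at the reactant end of the path and reaches C2 with a charge of 0.16 e at the transition state. Its oxygen starts as O9 with a charge of -0.36 e at the reactant end of the path and reaches O9 with a charge of -0.42 e at the transition state.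

Geometry comes now. The new carbon-carbon bond of the ring ends as C7-C2 measuring 1.53 Å at the product end of the path, and the saddle point shows C7-C2 measuring 2.09 Å at the transition state. The forecast of 2.12 Å for C7-C2 turned out 0.03 Å too long, which counts as a hit. On the oxygen side of the ring, the path closes on C8-O9 measuring 1.41 Å at the product end of the path, and the optimised saddle point has C8-O9 measuring 1.99 Å at the transition state. The forecast of 2.25 Å for C8-O9 turned out 0.26 Å too long.

The saddle point also carries a C7-C2 bond order of 0.45 and a C8-O9 bond order of 0.39. Within partner A, the optimised structure has a C3-C5 bond order of 1.41, a C7-C3 bond order of 1.40 and a C5-C8 bond order of 1.44. The aldehyde group of partner B keeps a C2-O9 bond order of 1.43. C7-C2 has covered 45% of the way to its product bond order, and C8-O9 has covered 40% of the way to its product bond order. On average the two forming bonds stand at 42% of their change in bond order. The blind forecast that the transition state would be central holds: this is a central transition state.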